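A: Take the reactant end, with every bond still as drawn: `CS[C:9](=[S:7])[O:5][c:3]1cccc(-c2cccc(C#N)c2)c1`. C3 is a ring carbon of the biaryl, O5 links it to C9, and C9 carries a methylthio group, O5 and a double bond to S7.

B: The second ring carries a cyano group, placed meta to the link between the two rings. That link in turn stands meta to C3.

A: Both stay as drawn on the other side of the arrow, `CS[C:9]([S:7][c:3]1cccc(-c2cccc(C#N)c2)c1)=[O:5]`. There C3 is bonded to S7, C9 keeps its methylthio group, and O5 is the carbonyl oxygen on C9.

B: Then the aryl group has changed its partner, and C9 has the same three neighbours on both sides: the methylthio sulfur, O5 and S7. Give the step its class.

A: The step drawn here, read from left to right, is a 1,3 shift of an aryl group from oxygen to sulfur in O-aryl thiono compounds.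

B: Reading the two drawings, C3-S7 forms and C3-O5 breaks. O5-C9 rises to a double bond and C9-S7 drops to a single bond. The methyl group stays on its sulfur, and the six-membered ring around C3 stays a benzene ring.

A: Right. We need two conventions for the numbers. Charges are IAO charges and bond orders are Wiberg bond orders in the IAO basis. The level is B3LYP-D3(BJ)/def2-SVP in the gas phase, the energies are given in electronic energy and a barrier is counted from the minimum at the reactant end of the path, unless something else is named.

B: Where does the transition state lie?

A: The transition state lies at 47% of the stretch of the path in which the bonds change. The path runs in one stage.

B: How far have the bond changes come at that point?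

A: Judged by how far the bond changes have come at the transition state, 53% on average (under 40% early, over 60% late), the transition state is central; the per cent of the stretch says where it lies on the way, which is another measure.

B: Look at C3 and its two bonds, to S7 and to O5. What do they show at the saddle point?

A: Once 47% of the stretch of the path in which the bonds change lies behind, the electronic energy at B3LYP-D3(BJ)/def2-SVP in the gas phase has come to 39.9 kcal/mol above the minimum at the reactant end of the path; C3-S7 measures 2.31 Å (bond order 0.52), C3-O5 measures 1.86 Å (0.43).

B: How high is the barrier?

A: The climb comes out as a 39.9 kcal/mol barrier at B3LYP-D3(BJ)/def2-SVP in the gas phase, in electronic energy, above the minimum at the reactant end of the path. Beside it stands a 41.3 kcal/mol barrier at ωB97M-V/def2-TZVP//B3LYP-D3(BJ)/def2-SVP in the gas phase, in electronic energy, above the minimum at the reactant end of the path.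

B: Stay with C3-S7 and C3-O5. Where do they stand once the saddle point lies behind us?

A: Once 74% of the stretch of the path in which the bonds change lies behind, the electronic energy at B3LYP-D3(BJ)/def2-SVP in the gas phase has come to 28.4 kcal/mol above the minimum at the reactant end of the path; C3-S7 measures 2.13 Å (bond order 0.84), C3-O5 measures 2.11 Å (0.12). The path goes on beyond the point at 74% of that stretch: the energy there is still 42.4 kcal/mol above the minimum at the product end of the path. The calculation gives a reaction energy of -14.0 kcal/mol at B3LYP-D3(BJ)/def2-SVP in the gas phase, in electronic energy, between the minima at the two ends of the path.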